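Notes on this one, for later. The forecaster saw the structures, the bonds that change, the level, the medium and the question asked; it saw no number of the calculation. The reaction as drawn: `Cl[C:4]([CH:2]=[C:8]=[O:6])=[O:9].Fc1ccc([C:3]#[CH:10])cc1>>Fc1ccc(-[c:3]2[c:8](=[O:6])[cH:2][c:4](Cl)[o:9][cH:10]2)cc1`. The step drawn here, read from left to right, is a [4+2] cycloaddition of an alpha-oxoketene with an alkyne to a 4H-pyran-4-one. Partner A is `[O:6]=[C:8]=[CH:2][C:4](=[O:9])Cl`, which bears C2, C4, O6, C8 and O9, and partner B is `[CH:10]#[C:3]c1ccc(F)cc1`, which bears C3 and C10.

Reading the drawing: two bonds form, O9-C10 and C8-C3. C4-C2 gains double-bond character, while O9-C4 and C2-C8 each drop to a single bond. C10-C3 goes from a triple to a double bond. The drawn product has a six-membered ring with one oxygen in it. Chlorine sits on C4 and the fluorophenyl ring sits on C3.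

Now the reasoning from the structures alone. The forecaster reasoned that the chlorine-bearing carbonyl group conjugated through C2 would make C8 strongly electrophilic. It reasoned that the alkyne would attack C8 through C3, mistakenly counting on the fluorophenyl ring to stabilise the positive character along the alkyne; attack through C3 puts that character on C10, where the ring cannot stabilise it by conjugation. The forecaster expected C8-C3 to be well on its way at the transition state. O9 on a chlorine-bearing carbonyl should be a poor nucleophile and C10 should be an unactivated alkyne carbon, so the forecaster expected O9-C10 to stay long. The forecaster judged alkynes to be sluggish partners because their pi bond would be tightly held and both ends would have to bend. It expected the reactivity of the ketene and the conjugation gained in the new ring to hold the barrier down. It assumed an extra cost for ordering the two partners. The forecaster concluded that one bond well formed and the other hardly begun would make a central transition state.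

Now the calculation: the level is ωB97M-V/def2-TZVP//B3LYP-D3(BJ)/def2-SVP in the gas phase and the energies are given in free energy (harmonic, 1 atm), unless something else is named; a barrier is counted from the complex of the two partners. Along the path the bonds change in one stage, and the saddle point carries a single imaginary frequency of 423i cm-1.

Take the carbon-carbon contact. The optimised structure has C8-C3 at 2.10 Å at the transition state. The forecast of 2.10 Å for C8-C3 was exactly right, which counts as a hit. For scale, take C8-C3 at 1.49 Å at the product end of the path.

Then the oxygen end. The computed structure has O9-C10 at 2.13 Å at the transition state. The forecast of 2.75 Å for O9-C10 was 0.62 Å too long. Its counterpart is O9-C10 at 1.36 Å at the product end of the path.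

How far have the bonds come? Charges are IAO charges and bond orders are Wiberg bond orders in the IAO basis, at B3LYP-D3(BJ)/def2-SVP. The two new bonds stand at a C8-C3 bond order of 0.33 at the transition state and an O9-C10 bond order of 0.22. Inside partner A the calculation has a C4-C2 bond order of 1.27, an O9-C4 bond order of 1.63 and a C2-C8 bond order of 1.39. The ketene oxygen has an O6-C8 bond order of 1.96. Partner B shows a C10-C3 bond order of 2.41. C8-C3 stands at 32% of its change in bond order, and O9-C10 stands at 20% of its change in bond order. The two forming bonds have made 26% of their change in bond order on average. The blind forecast that the transition state would be central does not hold: the saddle point is early.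

Then the motion across the saddle point. C8-C3 makes up 73% of the stretching of the two forming bonds in the imaginary mode, and O9-C10 makes up 27% of the stretching of the two forming bonds in the imaginary mode.

Now the frontier orbitals. The gap from the HOMO of partner A to the LUMO of partner B at B3LYP-D3(BJ)/def2-SVP, 6.8 eV, is larger than the gap from the HOMO of partner B to the LUMO of partner A at B3LYP-D3(BJ)/def2-SVP, 4.1 eV. Charge comes next. Partner B has given up 0.16 e of charge at the transition state, and partner A has taken up 0.16 e of charge at the transition state.

The energy bill starts with the cost of distortion. The 19.7 kcal/mol of electronic energy to distort partner A, the 15.0 kcal/mol of electronic energy to distort partner B and the electronic interaction energy of -14.4 kcal/mol between them add up to the barrier of 20.3 kcal/mol in electronic energy above the separated molecules at B3LYP-D3(BJ)/def2-SVP in the gas phase. Across the whole step the calculation has a reaction energy of -31.5 kcal/mol in free energy (harmonic, 1 atm) between the minima at the two ends of the path at ωB97M-V/def2-TZVP//B3LYP-D3(BJ)/def2-SVP in the gas phase. To get there the step has to clear a 34.3 kcal/mol barrier in free energy (harmonic, 1 atm) above the complex of the two partners at ωB97M-V/def2-TZVP//B3LYP-D3(BJ)/def2-SVP in the gas phase. The blind forecast of 23.0 kcal/mol for the barrier in free energy (harmonic, 1 atm) above the complex of the two partners at ωB97M-V/def2-TZVP//B3LYP-D3(BJ)/def2-SVP in the gas phase was 11.3 kcal/mol too low.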